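Which bonds change between the named atoms in the step `[BH3-:3][NH3+:9].Fc1cc(F)cc(C[CH:8]=[O:6])c1>>[BH2:3][NH2:9].Fc1cc(F)cc(C[CH2:8][OH:6])c1`, and how far does its barrier depend on the kind of calculation?

In `[BH3-:3][NH3+:9]`, ammonia borane, the boron atom B3 carries three hydrogens, H3 among them, and a formal negative charge. Its neighbour N9 also carries three hydrogens, H9 among them, and a formal positive charge. B3 and N9 are bonded to each other. The other partner, `[O:6]=[CH:8]Cc1cc(F)cc(F)c1`, is an aldehyde. Its carbonyl carbon C8 bears a double bond to O6, one hydrogen and a methylene group. That methylene group joins C8 to a six-membered benzene ring, which carries two fluorine atoms, each meta to the methylene group. O6 has no bond to any atom besides C8.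

As drawn, from left to right, this step is a transfer of two hydrogens from an amine borane to a carbonyl group.

Two bonds break and two bonds form. H3 is a hydrogen on boron: B3-H3 breaks and H3-C8 forms, so this hydrogen passes to the carbonyl carbon. H9 is a hydrogen on nitrogen: H9-N9 breaks and H9-O6 forms, so this hydrogen passes to the carbonyl oxygen. C8-O6 drops to a single bond. One product is the alcohol `[OH:6][CH2:8]Cc1cc(F)cc(F)c1`, in which C8 now bears two hydrogens and O6 is a hydroxyl oxygen. The other is `[BH2:3][NH2:9]`, in which B3 and N9 each bear two hydrogens and neither atom has a formal charge; the bond between them is drawn as a single line on both sides of the arrow.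

The geometries come from B3LYP-D3(BJ)/def2-SVP; the barriers, electronic energies in the gas phase, count from the complex of the two partners. At B3LYP-D3(BJ)/def2-SVP the saddle point lies 5.5 kcal/mol below the separated molecules and above the complex to which they first bind, 13.9 kcal/mol below them: the barriers here count from that complex. Keep basis-set superposition in mind: with a double-zeta basis, partners that sit close use each other's basis functions, so the complex and the saddle point both come out a few kcal/mol too low relative to the separated molecules. At B3LYP-D3(BJ)/def2-SVP this step's barrier is 8.4 kcal/mol, at ωB97M-V/def2-TZVP 12.7 kcal/mol: a move by +4.3 kcal/mol. In its class, 155 steps computed alike, the same change comes to +3.4 kcal/mol in the median and to between +2.4 kcal/mol and +4.3 kcal/mol in eight of ten: this step lies at the upper edge of that span. In eight of ten or more of these steps the class's median, added to the barrier at B3LYP-D3(BJ)/def2-SVP, gave the barrier at ωB97M-V/def2-TZVP to within 1.0 kcal/mol: on a next step of the class computed alike allow for that much. This step's own sum, 11.8 kcal/mol, misses its barrier at ωB97M-V/def2-TZVP by 0.9 kcal/mol: within the allowance; without the median added the miss is 4.3 kcal/mol; this step is itself among the 155 steps counted.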